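A: Start from the drawn reactant, `C#C[C:7]#[C:8][C@@H:6]1[O:9][CH2:5]1`. C6 is a carbon of a three-membered ring, an epoxide, whose other members are O9 and the methylene carbon C5. C6 also carries a chain of two triple bonds: C8 is bonded to C6, C7 is triply bonded to C8, and beyond C7 sits a terminal ethynyl group.

B: And the products?

A: `C#C[C:7]1=[C:8]=[CH:6]1` and `[O:9]=[CH2:5]`. O9 and C5 leave as one small carbonyl fragment. C6 stays with the carbon chain.

B: Then read the bond changes off for me.

A: C6-C5 breaks and C6-O9 breaks, so C6 gives up both of its ring partners. C7-C6 forms, so a new three-membered carbon ring of C6, C7 and C8 closes. C5-O9 and C6-C8 each rise to a double bond, and C7-C8 drops from a triple to a double bond. The ethynyl group on C7 is drawn the same on both sides.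

B: Two bonds break, one forms, all in the same step. How high is the saddle point for that, and what does the step cost from end to end?

A: The convention comes ahead of any energy: the level is B3LYP-D3(BJ)/def2-SVP in the gas phase and the energies are given in electronic energy, unless something else is named; a barrier is counted from the minimum at the reactant end of the path. The structures of the saddle point and of both minima were optimised there. The search for the saddle point yields a barrier of 86.6 kcal/mol in electronic energy above the minimum at the reactant end of the path at B3LYP-D3(BJ)/def2-SVP in the gas phase.

B: And the two ends?

A: Between them lies a reaction energy of 46.1 kcal/mol in electronic energy between the minima at the two ends of the path at B3LYP-D3(BJ)/def2-SVP in the gas phase.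

B: Those numbers belong to one level. What do the other levels say on the same structures?

A: The single points of the next level return a barrier of 86.9 kcal/mol in electronic energy above the minimum at the reactant end of the path at M06-2X/def2-TZVP//B3LYP-D3(BJ)/def2-SVP in the gas phase, beside a reaction energy of 47.2 kcal/mol in electronic energy between the minima at the two ends of the path at M06-2X/def2-TZVP//B3LYP-D3(BJ)/def2-SVP in the gas phase.

B: How does that stand against the level of the geometry?

A: Going from B3LYP-D3(BJ)/def2-SVP to M06-2X/def2-TZVP//B3LYP-D3(BJ)/def2-SVP, in electronic energy in the gas phase, moves the barrier, counted from the minimum at the reactant end of the path, by 0.3 kcal/mol, which counts as about the same.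

B: And the remaining level?

A: Its single points come out as a barrier of 85.0 kcal/mol in electronic energy above the minimum at the reactant end of the path at ωB97M-V/def2-TZVP//B3LYP-D3(BJ)/def2-SVP in the gas phase, with a reaction energy of 43.4 kcal/mol in electronic energy between the minima at the two ends of the path at ωB97M-V/def2-TZVP//B3LYP-D3(BJ)/def2-SVP in the gas phase.

B: The shift there?

A: Going from B3LYP-D3(BJ)/def2-SVP to ωB97M-V/def2-TZVP//B3LYP-D3(BJ)/def2-SVP, in electronic energy in the gas phase, lowers the barrier, counted from the minimum at the reactant end of the path, by 1.6 kcal/mol.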